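`C(=O)(C(=O)Nc1ccc(cc1)Cl)N[C@H:7]([C@H:5]1[CH2:3][CH2:2][CH2:1][NH:6][CH2:8]1)c1sc(c(C)n1)CO`

On C5 of the moving ring hangs C7, and C7 carries a thiazole ring with its methyl and hydroxymethyl groups, plus an amide nitrogen that leads through an oxalyl chain to a chlorophenyl ring. N6 holds H6 and nothing else outside the ring. Your question was what this ring pays to change shape, and those neighbours come along for the ride. Here is the drawing: `C(=O)(C(=O)Nc1ccc(cc1)Cl)N[C@H:7]([C@H:5]1[CH2:3][CH2:2][CH2:1][NH:6][CH2:8]1)c1sc(c(C)n1)CO`. The moving part is the ring itself, read as C5-C8-N6-C1-C2-C3.

No bond forms or breaks: this is a piperidine ring leaving its chair. In the chair, C7 on C5 is equatorial and H6 on N6 is axial. The two minima are a chair and a twist-boat. The origin of energies and structures is OrbMol v2, a neural network potential. A forecaster worked from this drawing and this motion alone, and here is that reasoning.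

The forecaster began from the parent carbocycle, taking its chair-to-twist path, with a half-chair-like crest, as the baseline for a saturated ring holding a nitrogen. Swapping a ring carbon for N6 was judged to shorten the bonds beside it, remove some hydrogen crowding and loosen torsion about those bonds, for little net change and perhaps a slightly lower barrier. H6 starting axial left the lone pair on N6 equatorial, which the forecaster mistakenly took as close to the preferred arrangement (piperidine slightly prefers the reverse, with N-H equatorial), and H6 seemed too small to cause trouble on the way. The large group at C5 looked like the main complication, since C7 would move from a position free of cross-ring contacts to a roughly pseudo-equatorial, isoclinal one in the twist form, at a modest gauche cost. Against that, the forecaster reasoned that the gas phase rewards internal contacts: the amide hydrogen on the nitrogen attached to C7 could lean toward the lone pair on N6, the flexible twist form might improve that contact, and the side chain could relax as the ring moved. These effects seemed to cancel almost entirely, and the forecaster committed to a barrier and a twist-boat energy near the parent's values.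

Now to your question. Barriers start from the starting minimum, as gas-phase electronic energy. The ring has to climb an 11.3 kcal/mol barrier. The path was traced from one initial conformer. On the barrier the forecaster said 10.5 kcal/mol, which is 0.8 kcal/mol too low. The end of the step gets the same treatment. Counted from the start, the final form is 4.0 kcal/mol higher, and the guess for the end minus the start, 5.2 kcal/mol, turned out 1.2 kcal/mol too high. The potential was built to copy ωB97M-V in def2-TZVPD. That end form faces 7.3 kcal/mol for the reverse step. A pair of readings lets you follow the shape along the path, the whole ring first, then N6. In the chair the ring's puckering amplitude is 0.55 Å, at the top 0.59 Å, in the twist-boat 0.80 Å. In the chair the sum of the three bond angles at N6 is about 330°, at the top 348°, in the twist-boat about 335°. A boundary remains on this step. The step ends short of the other chair, which was left out.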